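Which bonds have to be made and broken between the labelled atoms in `N#C[C:3]#[N+:4][O-:9].C/[CH:2]=[CH:6]\Cl>>C[C@@H:2]1[C:3](C#N)=[N:4][O:9][C@@H:6]1Cl`? The step drawn here, read from left to right, is a 1,3-dipolar cycloaddition of a nitrile oxide to an alkene.

Two bonds have to be made: C3-C2 and O9-C6. No bond is broken outright in the drawing. C3-N4, a triple bond on the left, drops to a double bond, and C2-C6 drops to a single bond. The nitrogen-oxygen link is drawn single on both sides.

What does the nitrile oxide bring to the step? In `N#C[C:3]#[N+:4][O-:9]`, N4 carries a formal positive charge and O9 a formal negative charge. C3 is triple-bonded to N4 and also bears a cyano group, whose own carbon-nitrogen triple bond stays as it is drawn. C3 and O9 are the two atoms that receive the new bonds.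

What does the alkene bring? In `C/[CH:2]=[CH:6]\Cl`, C2 and C6 share the double bond. C2 bears a methyl group and a hydrogen, and C6 bears a chlorine and a hydrogen. As drawn, the methyl group and the chlorine stand on the same side of the double bond.

Which end meets which? The methyl-bearing carbon C2 is joined to C3, and the chlorine-bearing carbon C6 is joined to O9. At the saddle point the reacting atoms form a ring of five atoms.

What is new in the product? The ring in `C[C@@H:2]1[C:3](C#N)=[N:4][O:9][C@@H:6]1Cl` has five members, and the formal charges are gone. C3 bears the cyano group and a double bond to N4, C6 bears O9 and the chlorine, and C2 bears the methyl group. C2 and C6 are drawn as stereocentres.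

Counted from the separated molecules: electronic energies, gas phase, geometries from B3LYP-D3(BJ)/def2-SVP throughout.

At M06-2X/def2-TZVP this step's barrier is 17.9 kcal/mol, at ωB97M-V/def2-TZVP 14.8 kcal/mol: a move by -3.1 kcal/mol. In its class, 1,453 steps computed alike, the same change comes to -3.1 kcal/mol in the median and to between -3.7 kcal/mol and -2.2 kcal/mol in eight of ten: this step lies inside that span. The barrier at M06-2X/def2-TZVP with the class's median added came within 0.9 kcal/mol of the barrier at ωB97M-V/def2-TZVP in eight of ten or more of these steps: allow for as much on a next step of the class. For this step the sum is 14.8 kcal/mol and the barrier at ωB97M-V/def2-TZVP 14.8 kcal/mol: 0.0 kcal/mol apart, within the allowance.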